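`FC(F)(F)OC[C@@:1]1([Cl:7])[N:8]=[N:2]1>>FC(F)(F)OC[C:1][Cl:7].[N:8]#[N:2]`

`COC(=O)C[C@@:1]1([Cl:7])[N:8]=[N:2]1>>COC(=O)C[C:1][Cl:7].[N:8]#[N:2]`

Each of the two reactions drawn here, read from left to right, is a loss of dinitrogen from a diazirine to a carbene.

The single change between the two structures is the group on the methylene carbon: the trifluoromethoxy member has a trifluoromethoxy group there, joined through its oxygen, and the methoxycarbonyl member has a methoxycarbonyl group, an ester joined through its carbonyl carbon. The rest of the two starting molecules is the same. Each holds a ring of three atoms, one carbon and two nitrogens, with a double bond between the nitrogens. The ring carbon is C1, and the nitrogens are N2 and N8. C1 also carries the chlorine Cl7 and the methylene carbon. The changed group is bonded to that methylene carbon, one atom away from C1, and it holds none of the reacting atoms. In both reactions two bonds break, C1-N8 and C1-N2, and the ring opens. N2 and N8 leave as one molecule, dinitrogen, and N8-N2 is drawn as a double bond in the ring and as a triple bond in that product. The other product is the carbene, in which C1 is bonded to Cl7 and the methylene carbon. The changed group is drawn alike on both sides of the arrow.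

For either member a barrier is the height above the reactant at its lowest located minimum; a gap is called only where it is larger than 1.0 kcal/mol; both kinds of energy are computed on one set of geometries, optimised at B3LYP-D3(BJ)/def2-SVP, with the harmonic frequencies from there; the barriers are given at B3LYP-D3(BJ)/def2-SVP, in the gas phase, all of them; the free energies are for 298.15 K, each molecule taken as an ideal gas at 1 atm.

In electronic energy, the trifluoromethoxy member has a barrier of 31.8 kcal/mol and the methoxycarbonyl member one of 35.0 kcal/mol: the trifluoromethoxy member has the lower barrier, by 3.2 kcal/mol.

The trifluoromethoxy member comes to a barrier of 30.1 kcal/mol in free energy, the methoxycarbonyl member to one of 32.5 kcal/mol: the two lie 2.4 kcal/mol apart, and the trifluoromethoxy member has the lower barrier.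

With the change of the kind of energy the trifluoromethoxy member's barrier moves by -1.7 kcal/mol and the methoxycarbonyl member's by -2.5 kcal/mol; the gap between the two, counted as the methoxycarbonyl member's barrier less the trifluoromethoxy member's, changes from +3.2 kcal/mol to +2.4 kcal/mol, by 0.8 kcal/mol.

For the 102 pairs counted in this class, which 78 reactions make up, by size, the median move is 2.3 kcal/mol for a barrier and 0.5 kcal/mol for a gap, and eight gaps of ten move by 1.2 kcal/mol or less; 60 of the pairs have a gap that is called in electronic energy: in free energy the order is kept in 50 of these, turned round in none and too close to call in 10; this pair is among those counted.

For a further pair of this class, carry the gap over from electronic energy to free energy unchanged and allow 1.2 kcal/mol, which covers eight cases of ten; the barriers themselves move at least twice as far: 2.3 kcal/mol in the median against 0.5 kcal/mol; what is counted is what the change of the kind of energy does to a pair's gap, not the error of the harmonic treatment.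

Worked on this pair: a move of 0.8 kcal/mol, within the allowance of 1.2 kcal/mol; the pair's order holds: the trifluoromethoxy member has the lower barrier in electronic energy and in free energy.

How often such an estimate holds was counted on some computed cases of the class; for further cases it may hold less often.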